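`[C@@H]1(Oc2ccc([CH:1]=[O:6])cc2C1)Cn1nnc(c1)CCCCCC.[C:3]1N2CCCC2=NN1c1ccccc1.CO`

The bonds C1-C3 and C1-O6 are the ones at issue in this step: `[C@@H]1(Oc2ccc([CH:1]=[O:6])cc2C1)Cn1nnc(c1)CCCCCC.[C:3]1N2CCCC2=NN1c1ccccc1.CO>>c1(CCCCCC)nnn(C[C@@H]2Cc3cc([C@@H:1]([O-:6])[c:3]4n5CCCc5n[n+]4-c4ccccc4)ccc3O2)c1.CO`. C1-C3 forms, and C1-O6 drops to a single bond; the drawn structures show no bond breaking. The step is an addition of an N-heterocyclic carbene to an aldehyde, with methanol beside the oxygen. C1 is the aldehyde carbon of the substrate, and it bears O6, one hydrogen and a carbon of the benzene ring. C3 is the carbene carbon of the phenyltriazolylidene, set between two ring nitrogens, and one of these nitrogens carries the phenyl group. The substrate's triazole ring, with its hexyl chain, is joined through a methylene group to the five-membered ring that holds the ring oxygen, and it is bonded to neither reacting atom. In the product, O6 bears a formal negative charge and the nitrogen with the phenyl group a formal positive one, while the methanol is drawn unchanged on both sides.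

Throughout, GFN2-xTB yielded the Wiberg bond orders. How long is the forming bond at the transition state, and what are the bond orders of C1-C3 and C1-O6 in that structure? The computed saddle point has a C1-C3 distance of 1.96 Å at the saddle and a C1-C3 bond order of 0.45. The carbon-oxygen bond of the aldehyde carries a C1-O6 bond order of 1.49. The product side has C1-C3 measuring 1.53 Å at the path's product end.

What is the barrier? The origin of both geometries and energies is a neural network potential, OrbMol v2. The potential was trained to match ωB97M-V/def2-TZVPD. Every electronic energy carries a correction from a small network taught on like steps at the potential's target DFT level. In this account, values are gas-phase free energy (low modes after Grimme, 298 K, 1 atm), counted from the minimum at the start of the path; at the start of the path the molecules form one complex. The calculation finds a 14.5 kcal/mol barrier for this step. And where does the step end? The computed figure is a 6.5 kcal/mol reaction energy, between the path's two minima, where the products remain together as one complex. One conformer and arrangement of the partners was followed, and a lower one is not ruled out. Not drawn is a hydrogen bond at all three points, from a hydroxyl hydrogen of the methanol to O6. The correction enters the electronic energy only, and the thermal terms are the potential's own.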